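The ring of atoms in which the bonds change is the place to begin, in this reaction of one molecule: `C[C:8](O)([NH2:5])[CH2:6]C[C:4](O)=[O:1]>>[H]/[N:5]=[C:8](/C)O.O[C:4]1([OH:1])C[CH2:6]1`.

In this step a carbon-carbon bond forms, a hydrogen-oxygen bond forms, a carbon-carbon bond breaks, a hydrogen-nitrogen bond breaks, a carbon-nitrogen single bond becomes a double bond and a carbon-oxygen double bond becomes a single bond; the steps of its class, steps that start from one molecule, taken from a public data set and computed anew, all share this pattern of bonds between the same elements.

The sorting looks at the changing bonds and at which of them share an atom, at nothing beyond in the molecule; the members hold up to 10 non-hydrogen atoms.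

What is the starting molecule? It is an open chain, `C[C:8](O)([NH2:5])[CH2:6]C[C:4](O)=[O:1]`. C8 carries a methyl group, a hydroxyl group and the amino nitrogen N5, and H5 is one of the two hydrogens on N5. C6 is the methylene group on C8. A second methylene group joins C6 to C4, and C4 is the carbon of a carboxylic acid, with a hydroxyl group and the carbonyl oxygen O1.

Which atoms make up the ring? At the saddle point the reacting atoms form a ring of six atoms: C6, C4, O1, H5, N5 and C8, in that sequence.

Which bonds change around it? C8-C6 breaks and C6-C4 forms. N5-H5 breaks and O1-H5 forms. C8-N5 rises to a double bond, and C4-O1 drops to a single bond.

What comes out? Two molecules, `[H]/[N:5]=[C:8](/C)O` and `O[C:4]1([OH:1])C[CH2:6]1`. N5 now bears one hydrogen and a double bond to C8. The other product holds a new three-membered carbon ring of C4, C6 and the methylene group between them, and C4 now bears two hydroxyl groups, one of them O1 with the former H5.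

The two barriers are taken from the minimum at the reactant end of the path; one level serves throughout, B3LYP-D3(BJ)/def2-SVP, for geometries and harmonic frequencies too; free energies are for an ideal gas at 1 atm, 298.15 K; in this class one molecule passes through the saddle point.

To the electronic barrier are added the changes in zero-point energy and thermal enthalpy and the entropy term, which is minus the temperature times the change in entropy.

This step has an electronic barrier of 74.5 kcal/mol; in free energy it stands at 71.5 kcal/mol: a correction of -3.0 kcal/mol.

Counted over 53 of the class's steps, the correction has a median of -2.5 kcal/mol; the middle four fifths reach from -3.8 kcal/mol to -1.2 kcal/mol; the step told here lies inside that range.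

On a further step of the class take 2.5 kcal/mol off the electronic barrier and keep a margin of 1.3 kcal/mol: that held in at least four of five counted steps.

Checked on this step itself: 72.0 kcal/mol from the rule, 71.5 kcal/mol from the calculation, a distance of 0.5 kcal/mol, inside the margin.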